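What does it cost to close this ring? Here is the reaction as drawn, with the reacting atoms labelled: `n1c([c:3]c(Oc2cncc(C)c2)c(c1)[C@H]1C[C@](C1)(C)O)N(C(=O)NC)C[CH:4]=[CH2:7]>>c1(C)cncc(Oc2c(cnc3[c:3]2[CH2:7][CH:4]CN3C(=O)NC)[C@H]2C[C@@](C2)(O)C)c1`. As drawn, the step is an attack of an aryl radical on an allyl group that closes a six-membered ring.

Now read the structures with me. Which bonds change? One bond forms, C7-C3. C7-C4 is a double bond in the reactant and becomes single in the product. And what surrounds the reacting atoms? C3 is the radical carbon of the pyridine ring. On one side of it stands the ring carbon that carries the aryloxy group, and on the other the ring carbon that carries the urea nitrogen. That nitrogen holds the allyl group, with C4 as the inner alkene carbon and C7 as the terminal methylene carbon. So C3 bonds to the terminal carbon, and the product carries its unpaired electron on C4, inside the new ring.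

Two questions are open for you now. How close do C7 and C3 come at the transition state, and how far has C7-C4 stretched there? In the calculation, the double bond shows C7-C4 of length 1.32 Å at the reactant end of the path. The computed geometry has C7-C3 measuring 2.29 Å at the saddle, next to C7-C4 at 1.35 Å at the transition state. And the product? The new ring is closed, with C7-C3 measuring 1.51 Å at the path's end and C7-C4 at 1.48 Å at the path's end.

Now to the energies: gas-phase free energy (298 K, 1 atm, low modes after Grimme) is meant, measured from the starting minimum. The origin of both energies and geometries is a neural network potential named OrbMol v2. How high is the climb? Computed, it comes out as a barrier of 7.3 kcal/mol. And where does the step end? The ring closure carries a reaction energy that comes to -34.0 kcal/mol between the path's two minima. The barrier is that of one initial conformer. The potential approximates ωB97M-V in def2-TZVPD.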